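`c1ccc([C:7]#[N+:4][S-:9])cc1.Cl[C:2]#[CH:5]>>Cl[c:2]1[c:7](-c2ccccc2)[n:4][s:9][cH:5]1`

`Fc1ccccc1[C:7]#[N+:4][S-:9].Cl[C:2]#[CH:5]>>Fc1ccccc1-[c:7]1[n:4][s:9][cH:5][c:2]1Cl`

One class holds both reactions shown: taken from left to right as drawn, either one is a 1,3-dipolar cycloaddition of a nitrile sulfide to an alkyne.

Both reactions share one partner on the left-hand side, the alkyne that carries chlorine on C2 and hydrogen on C5, and both share the reacting chain of the nitrile sulfide, in which C7 is triply bonded to N4 and N4 is bonded to S9. In the phenyl member C7 bears an unsubstituted phenyl ring; in the 2-fluorophenyl member it bears a phenyl ring with one fluorine. The left-hand side of each reaction holds two separate molecules, with a formal positive charge on N4 and a formal negative charge on S9. The right-hand side of each holds one neutral molecule, built on a five-membered ring of C7, N4, S9, C5 and C2. Two new bonds stand there, C7-C2 and S9-C5, and they close the ring. Neither reaction breaks a bond outright: C7-N4 and C2-C5, triple on the left-hand side, are ring bonds on the right-hand side. From one member to the other, a single hydrogen of the phenyl ring is replaced by fluorine. On both sides of the reaction that fluorine stands on the ring carbon adjacent to the carbon bonded to C7, three bonds from C7, an atom whose bonds change.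

A reaction energy is, for both members, the difference between the separate, relaxed molecules of the two sides, left-hand side subtracted from right-hand side; the structures of reactants and products were optimised once, at B3LYP-D3(BJ)/def2-SVP, and both levels use them; gas phase and electronic energy are common to the four reaction energies; lower means more negative or less positive, and a lower member is named only where the two differ by more than 1.0 kcal/mol.

At M06-2X/def2-TZVP the reaction energy of the phenyl member is -83.0 kcal/mol and that of the 2-fluorophenyl member -83.8 kcal/mol: a difference of 0.8 kcal/mol, too close to call.

The reaction energies at ωB97M-V/def2-TZVP are -90.2 kcal/mol (the phenyl member) and -91.3 kcal/mol (the 2-fluorophenyl member), so that the 2-fluorophenyl member lies 1.1 kcal/mol lower.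

Run the 2-fluorophenyl member's reaction forwards and the phenyl member's backwards, on paper: the energy of that exchange is the 2-fluorophenyl member's reaction energy less the phenyl member's.

Putting ωB97M-V/def2-TZVP in place of M06-2X/def2-TZVP shifts the phenyl member's reaction energy by -7.2 kcal/mol and the 2-fluorophenyl member's by -7.5 kcal/mol; the difference reads -0.8 kcal/mol at M06-2X/def2-TZVP and -1.1 kcal/mol at ωB97M-V/def2-TZVP and so changes by 0.3 kcal/mol.

The count for this class covers 434 pairs built from 325 reactions: 0.2 kcal/mol is the median size of a difference's change, 7.1 kcal/mol that of a reaction energy's shift; in eight pairs out of ten the change is 0.6 kcal/mol or less; for the 235 pairs that can be ranked at M06-2X/def2-TZVP, the ranking at ωB97M-V/def2-TZVP is the same in 222, reversed in none and too close to call in 13; this pair is one of the pairs counted for the class.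

If a pair is a new one of this class, estimate the difference at ωB97M-V/def2-TZVP by the one at M06-2X/def2-TZVP; eight times out of ten the two lie within 0.6 kcal/mol; in 222 of the 235 ranked pairs the lower member stays the same; for a single reaction energy the median shift is 7.1 kcal/mol: at least twice a difference's 0.2 kcal/mol; the accuracy of either level is not what these counts test.

Carried over unchanged, this pair's difference would be off by 0.3 kcal/mol, within the 0.6 kcal/mol allowed; at M06-2X/def2-TZVP no lower member can be named, while at ωB97M-V/def2-TZVP the 2-fluorophenyl member lies lower.

How often such an estimate holds was counted on some computed cases of the class; for further cases it may hold less often.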